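Three groups sit on the reacting atoms of `C/[CH:2]=[CH:5]/[CH:4]=[CH2:9].CCC/[CH:8]=[N:3]/C>>CCC[C@H:8]1[CH2:9][CH:4]=[CH:5][C@H:2](C)[N:3]1C`: a methyl group on C2, a propyl group on C8 and a methyl group on N3. C2 is one end of the diene, a chain of five carbons counting its methyl group; the other end, C9, is a methylene end with no group on it. C8 and N3 are joined by the double bond of the other molecule, and C8 also carries one hydrogen. As drawn, from left to right, this step is a hetero-Diels-Alder reaction of a diene with a heterodienophile.

Reading the labels across the arrow, C9-C8 forms and C2-N3 forms, so the carbon with the propyl group ends up bonded to the methylene end, and the carbon with the methyl group ends up bonded to N3. The product holds a ring of six atoms, made up of C8, C9, C4, C5, C2 and N3. C4-C5 rises to a double bond. C9-C4 drops to a single bond, C5-C2 drops to a single bond and C8-N3 drops to a single bond.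

At the saddle point the reacting atoms form a ring of six atoms, and its shape is exo, with the propyl group as the reference group. The saddle point and the minima on both sides were optimised at B3LYP-D3(BJ)/def2-SVP, and every other level here is a single point on those geometries. How high is the barrier at the level of the optimisation? What does each of the other levels do to that number? The level is B3LYP-D3(BJ)/def2-SVP in the gas phase, the energies are given in electronic energy and a barrier is counted from the separated molecules, unless something else is named. The two other levels are taken in turn, B3LYP/6-31G(d) and then ωB97X-D/def2-TZVP. In electronic energy in the gas phase, the change from B3LYP-D3(BJ)/def2-SVP to B3LYP/6-31G(d)//B3LYP-D3(BJ)/def2-SVP raises the barrier, counted from the separated molecules, by 11.7 kcal/mol. In electronic energy in the gas phase, the change from B3LYP-D3(BJ)/def2-SVP to ωB97X-D/def2-TZVP//B3LYP-D3(BJ)/def2-SVP raises the barrier, counted from the separated molecules, by 6.6 kcal/mol. Turning to the barriers themselves, with the saddle point and the minima on both sides kept as optimised at B3LYP-D3(BJ)/def2-SVP, the barrier in electronic energy above the separated molecules in the gas phase comes to 17.8 kcal/mol at B3LYP-D3(BJ)/def2-SVP, 29.5 kcal/mol at B3LYP/6-31G(d) and 24.4 kcal/mol at ωB97X-D/def2-TZVP.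

What energy separates the two starting molecules from the product with its six-membered ring? The optimised minima carry a reaction energy of -30.1 kcal/mol in electronic energy between the separate, relaxed molecules of the two sides at B3LYP-D3(BJ)/def2-SVP in the gas phase. Next comes a reaction energy of -17.7 kcal/mol in electronic energy between the separate, relaxed molecules of the two sides at B3LYP/6-31G(d)//B3LYP-D3(BJ)/def2-SVP in the gas phase. The remaining entry is a reaction energy of -31.1 kcal/mol in electronic energy between the separate, relaxed molecules of the two sides at ωB97X-D/def2-TZVP//B3LYP-D3(BJ)/def2-SVP in the gas phase.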